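Notes to self on what "the barrier" means for this one. Start from the drawing: `FC(F)(F)C(F)(F)[C:8]([CH2:2][CH2:4][CH:5]=[CH2:7])=[CH2:3]`. C8 carries the pentafluoroethyl group and is doubly bonded to the methylene C3. C8 is also joined to the methylene C2, which leads through C4 to the vinyl end made of C5 and C7. In the step, C7-C3 forms and C4-C2 breaks. C8-C3 drops to a single bond and C2-C8 rises to a double bond. C7-C5 drops to a single bond and C5-C4 rises to a double bond. The reacting atoms make a ring of six atoms at the transition state, a chair. The product drawn out is `C=CCCC(=C)C(F)(F)C(F)(F)F`, the same string as the starting diene.

The forecaster reasoned that both sides are the same constitution with the atoms relabelled, so the reaction energy should vanish by symmetry. For the height, the forecaster thought that the fluorinated group on the middle carbon of one three-carbon fragment would cost nothing in the chair. It reasoned that such a group could stabilise some radical character next to it, so the barrier should come out somewhat under that of the unsubstituted diene.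

Convention before any number: barriers are counted from the reactant at its lowest located minimum; unless something else is named they are given in electronic energy, in the gas phase, at ωB97M-V/def2-TZVP//B3LYP-D3(BJ)/def2-SVP. For the saddle point the calculation gives a barrier of 34.1 kcal/mol in electronic energy above the reactant at its lowest located minimum at ωB97M-V/def2-TZVP//B3LYP-D3(BJ)/def2-SVP in the gas phase. On the height, the blind forecast of 32.0 kcal/mol for the barrier in electronic energy above the reactant at its lowest located minimum at ωB97M-V/def2-TZVP//B3LYP-D3(BJ)/def2-SVP in the gas phase lies 2.1 kcal/mol under the calculated value. The blind forecast of 0.0 kcal/mol for the reaction energy in electronic energy between the separate, relaxed molecules of the two sides at ωB97M-V/def2-TZVP//B3LYP-D3(BJ)/def2-SVP in the gas phase is exactly the calculated value and counts as a hit.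

Now the same saddle point in the other kinds of energy. Zero-point energy is the vibrational energy that a molecule keeps even in its lowest vibrational state. With that correction, going from electronic energy to electronic energy with zero-point energy at B3LYP-D3(BJ)/def2-SVP in the gas phase moves the barrier, counted from the reactant at its lowest located minimum, by 0.9 kcal/mol, which counts as about the same. Next step along, going from electronic energy to enthalpy at B3LYP-D3(BJ)/def2-SVP in the gas phase lowers the barrier, counted from the reactant at its lowest located minimum, by 1.4 kcal/mol, and what comes out is a barrier of 32.7 kcal/mol in enthalpy above the reactant at its lowest located minimum at ωB97M-V/def2-TZVP//B3LYP-D3(BJ)/def2-SVP in the gas phase. With the entropy term included the result is a barrier of 34.5 kcal/mol in free energy (harmonic, 1 atm) above the reactant at its lowest located minimum at ωB97M-V/def2-TZVP//B3LYP-D3(BJ)/def2-SVP in the gas phase. Treating the low modes differently leaves a barrier of 34.0 kcal/mol in free energy (low modes after Grimme, 1 atm) above the reactant at its lowest located minimum at ωB97M-V/def2-TZVP//B3LYP-D3(BJ)/def2-SVP in the gas phase. Changing the standard state as well, I get a barrier of 34.0 kcal/mol in free energy (low modes after Grimme, 1 M) above the reactant at its lowest located minimum at ωB97M-V/def2-TZVP//B3LYP-D3(BJ)/def2-SVP in the gas phase.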